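`C/[N:5]=[CH:6]/[CH:7]=[CH:3]\[O:4][C:9](=O)c1ccc(C#N)cc1>>C[N:5](/[CH:6]=[CH:7]\[CH:3]=[O:4])[C:9](=O)c1ccc(C#N)cc1`

`C[Si](C)(C)C[C:9](=O)[O:4]/[CH:3]=[CH:7]\[CH:6]=[N:5]\C>>C[Si](C)(C)C[C:9](=O)[N:5](C)/[CH:6]=[CH:7]\[CH:3]=[O:4]`

Read from left to right, both reactions drawn here are of one class: each is a 1,5-shift of an acyl group from oxygen to nitrogen.

The 4-cyanophenyl member and the (trimethylsilyl)methyl member differ in one group, the group on the carbonyl carbon C9. In the 4-cyanophenyl member, that group is a benzene ring joined to C9 through one ring carbon, with a cyano group on the ring carbon opposite. In the (trimethylsilyl)methyl member, it is a methylene carbon joined to C9 and to a silicon atom that bears three methyl groups. C9 is itself a reacting atom, gaining one bond and losing one, so the varied group stands directly on an atom that changes its bonds. The rest of each reactant is the same. Each is an enol ester: O4 links C9 to an open chain that runs through C3, C7 and C6 to N5. C3 and C7 are joined by a double bond, as are C6 and N5, and N5 carries a methyl group, so the chain ends in an imine. In each reaction, N5-C9 forms and O4-C9 breaks. In the same step, C3-O4 rises to a double bond, C6-C7 rises to a double bond, N5-C6 drops to a single bond and C7-C3 drops to a single bond. Each product is an amide whose nitrogen N5 bears the methyl group, the acyl group and a chain ending in an aldehyde group.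

For either member a barrier is the height above the reactant at its lowest located minimum; one set of geometries, from B3LYP-D3(BJ)/def2-SVP, serves both levels; which barrier is the lower is said only for gaps over 1.0 kcal/mol; electronic energy and the gas phase hold for every barrier here. The 4-cyanophenyl member comes to a barrier of 11.4 kcal/mol at B3LYP-D3(BJ)/def2-SVP, the (trimethylsilyl)methyl member to one of 13.7 kcal/mol, a gap of 2.3 kcal/mol with the 4-cyanophenyl member as the lower. At ωB97M-V/def2-TZVP, the 4-cyanophenyl member has a barrier of 12.9 kcal/mol and the (trimethylsilyl)methyl member one of 16.7 kcal/mol, a gap of 3.8 kcal/mol with the 4-cyanophenyl member as the lower. Between B3LYP-D3(BJ)/def2-SVP and ωB97M-V/def2-TZVP the two barriers move by +1.5 kcal/mol (the 4-cyanophenyl member) and +3.0 kcal/mol (the (trimethylsilyl)methyl member); the (trimethylsilyl)methyl member's barrier less the 4-cyanophenyl member's makes a gap of +2.3 kcal/mol before the change and of +3.8 kcal/mol after, a move of 1.5 kcal/mol. For the 171 pairs counted in this class, which 150 reactions make up, the same change of level moves a barrier by 2.8 kcal/mol in the median and a pair's gap by 0.5 kcal/mol, sizes without sign; eight of ten gaps move by 1.2 kcal/mol or less; where the gap is called at B3LYP-D3(BJ)/def2-SVP, in 104 pairs, the order holds at ωB97M-V/def2-TZVP in 94, turns in none and is too close to call in 10; this pair is one of those counted. With a further pair of the class in view, carry the gap over from B3LYP-D3(BJ)/def2-SVP to ωB97M-V/def2-TZVP unchanged and allow 1.2 kcal/mol, which covers eight cases of ten; against a gap's 0.5 kcal/mol, a barrier's own median move is 2.8 kcal/mol: twice as much or more; these numbers are on the change of level alone, not on how true either level is. This pair's own move of the gap, 1.5 kcal/mol, lies beyond the 1.2 kcal/mol of eight in ten; and the order stands: the lower barrier is the 4-cyanophenyl member's at B3LYP-D3(BJ)/def2-SVP and at ωB97M-V/def2-TZVP.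

How often such an estimate holds was counted on some computed cases of the class; for further cases it may hold less often.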